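Which bonds are made and broken in `C[S@@:1](=[O:9])[C:7]1([CH2:3]C#N)CCCCCC1>>C[S:1][OH:9].N#C[CH:3]=[C:7]1CCCCCC1`?

The new bond is H3-O9, and the two bonds that are gone are H3-C3 and C7-S1; C3-C7 rises to a double bond in the same step. The step drawn here, read from left to right, is a sulfoxide syn elimination.

On the left stands one molecule, `C[S@@:1](=[O:9])[C:7]1([CH2:3]C#N)CCCCCC1`. Its sulfur atom, S1, carries a methyl group and the oxygen atom O9, drawn with a double bond to sulfur, and the drawing fixes the configuration at S1. The bond C7-S1 ties this sulfur to C7, a carbon of a seven-membered ring. The side chain on C7 starts at C3, a methylene carbon that bears the cyano group, H3 and another hydrogen. In this molecule O9 and H3 are linked through S1, C7 and C3.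

On the right stand two molecules. One of them, `C[S:1][OH:9]`, is a sulfenic acid: a methyl group on S1, then O9, then H3 at the end of the chain. Its sulfur-oxygen bond is drawn single, and S1 carries no drawn configuration. The other, `N#C[CH:3]=[C:7]1CCCCCC1`, is a nitrile with its double bond between C3 and C7. C7 is the ring member of that double bond, and C3 stands outside the ring, with the cyano group and one hydrogen.

A single level serves throughout, B3LYP-D3(BJ)/def2-SVP in the gas phase, for geometries and harmonic frequencies too; in this class one molecule becomes two; both reaction energies are differences between the separate, relaxed molecules of the two sides, product side less reactant side; free energies are for ideal gases at 298.15 K, each species at 1 atm; the entropy term of a correction is minus that temperature times the change of entropy, so a loss of entropy gives it a plus sign. This step's reaction energy: 7.2 kcal/mol in electronic energy, -8.6 kcal/mol in free energy; the correction is -15.8 kcal/mol. -14.0 kcal/mol is the entropy term by itself: splitting one molecule into two trades vibration for translation and rotation; beside the entropy term stands -1.8 kcal/mol of zero-point energy and thermal enthalpy. Leaving the class aside and counting all 8,900 computed steps in which one molecule becomes two, none larger than 27 non-hydrogen atoms, the corrections centre on a median of -15.2 kcal/mol, with four in five between -17.1 kcal/mol and -13.4 kcal/mol; so the rule by the count of molecules reads, for a step of no known class: its electronic reaction energy less 15.2 kcal/mol, with 1.9 kcal/mol as the margin. That margin comes from the steps counted, most of which lose a small molecule, and does not hold for every class: many steps that split a molecule take off about 18 kcal/mol. In this class by itself 127 steps are counted: a median correction of -15.7 kcal/mol, with four in five from -17.3 kcal/mol to -14.5 kcal/mol; the step told here stands inside that range. To estimate the reaction energy in free energy of a further step of this class, take 15.7 kcal/mol off its electronic reaction energy and allow a margin of 1.6 kcal/mol, that range's farthest reach from its median, which covers at least four in five of the counted steps; such a margin covers the correction alone and says nothing of how accurate either reaction energy is. On this step the rule by the count of molecules gives -8.0 kcal/mol against -8.6 kcal/mol computed: 0.6 kcal/mol apart, inside the count's margin of 1.9 kcal/mol. The class's rule, worked likewise: 7.2 kcal/mol less 15.7 kcal/mol gives -8.5 kcal/mol, and that lies 0.1 kcal/mol from the computed -8.6 kcal/mol, inside the class's margin of 1.6 kcal/mol; on this step the class's rule is the closer of the two.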